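An ethyl group on one nitrogen, a methyl group on the other, and two bare methylene carbons: those are the substituents to be seen in the drawing, `CC[N+:7](=[CH2:9])[O-:3].C[N:1]=[CH2:6]>>CC[N:7]1[CH2:9][N:1](C)[CH2:6][O:3]1`. As drawn, from left to right, this step is a 1,3-dipolar cycloaddition of a nitrone to an imine.

Start with the nitrone, `CC[N+:7](=[CH2:9])[O-:3]`. Its nitrogen, N7, carries the ethyl group and a formal positive charge. N7 is double-bonded to the methylene carbon C9 and single-bonded to O3, which carries a formal negative charge. C9 bears two hydrogens and no other group, and O3 is attached to N7 alone. The three atoms C9, N7 and O3 make up the nitrone's reacting unit, with C9 at one end and O3 at the other.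

The imine, `C[N:1]=[CH2:6]`, brings two reacting atoms. N1 carries the methyl group and is double-bonded to C6, a methylene carbon with two hydrogens. Neither atom has a formal charge.

Each end of the nitrone takes up one end of the imine. As drawn, the imine nitrogen goes to the nitrone carbon, and the imine carbon goes to the nitrone oxygen. C9-N1 forms, and O3-C6 forms. C9-N7 drops to a single bond. N1-C6 drops to a single bond. N7-O3 is drawn as a single bond on both sides of the arrow.

What is new in the product, `CC[N:7]1[CH2:9][N:1](C)[CH2:6][O:3]1`, is a saturated five-membered ring with no formal charges, in which C9 now bears N1, O3 now bears C6, and the ethyl group and the methyl group stay on N7 and N1.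

Barriers from the separated molecules, in electronic energy, in the gas phase, on geometries optimised at B3LYP-D3(BJ)/def2-SVP. Between M06-2X/def2-TZVP and ωB97M-V/def2-TZVP this step's barrier moves by -0.3 kcal/mol: from 10.2 kcal/mol to 9.9 kcal/mol. For that change the class's median is -0.6 kcal/mol over 47 steps computed alike; eight of ten lie between -1.1 kcal/mol and -0.2 kcal/mol; this step lies inside that span. Add the class's median to a barrier at M06-2X/def2-TZVP: in eight of ten or more of these steps the sum lay within 0.5 kcal/mol of the barrier at ωB97M-V/def2-TZVP; on a next step of the class allow for as much. For this step the sum is 9.6 kcal/mol and the barrier at ωB97M-V/def2-TZVP 9.9 kcal/mol: 0.3 kcal/mol apart, within the allowance; taken as it is, the barrier at M06-2X/def2-TZVP misses that at ωB97M-V/def2-TZVP by 0.3 kcal/mol; this step is itself among the 47 steps counted.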